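The bonds to be made and broken stand in `C[C:3]#[CH:4].CC(C)C[S:9][OH:6]>>CC(C)C[S@:9](/[CH:4]=[CH:3]/C)=[O:6]`: C3-H6 and C4-S9 form and O6-H6 breaks, with H6 passing from O6 to C3 and S9 attaching to C4. The alkyne is propyne, a terminal alkyne. Its end carbon C4 bears one hydrogen, and its inner carbon C3 bears a methyl group. The partner is a sulfenic acid in which S9 is joined to O6, O6 bears H6, and the other substituent on S9 is an isobutyl group, attached through its methylene carbon. The two methyl groups of that substituent branch from the carbon next to the methylene. In the product, a vinyl sulfoxide, O6-S9 rises to a double bond and C3-C4 drops to a double bond. C3 now bears the former H6, C4 now bears S9, and H6 and S9 stand on the same side of the double bond. O6 is drawn as the sulfoxide oxygen on S9, which is a stereocentre with one defined configuration. Of this reaction's class 43 reactions are computed by us and summarised on a card (the numbers of one class's reactions, counted together); each is, as drawn, a syn addition of a sulfenic acid to an alkyne over five centres, giving the vinyl sulfoxide; without exception they pair a terminal alkyne with methanesulfenic acid or another sulfenic acid; where a reaction has more than one path, the card counts the one that forms the new stereogenic double bond in the (E) form. What changes across the card's reactions: the group on the triple bond and the group on the sulfur of a sulfenic acid; apart from that they are drawn alike. All energies here are electronic, at ωB97M-V/def2-TZVP//B3LYP-D3(BJ)/def2-SVP in the gas phase, and a barrier is measured from the separated molecules. The card's barriers have a median of 14.5 kcal/mol; eight of ten lie between 9.9 kcal/mol and 17.8 kcal/mol. On its own members, one left out at a time, the card's estimate errs by 2.6 kcal/mol on the mean and stays within two kcal/mol for 42% of them. Without this reaction in the count the card's median, its estimate, is 14.5 kcal/mol. This reaction's calculated barrier is 17.1 kcal/mol. Held against the range that eight in ten of the card's barriers fill, this barrier lies inside it. The estimate missed by 2.6 kcal/mol, too low; that is about as large as the card's mean error of 2.6 kcal/mol. At the saddle point, for C3-H6 the card's middle eight tenths run from 1.41 Å to 1.57 Å, the card's estimate is 1.49 Å, the calculated length 1.46 Å; for C4-S9 the card's middle eight tenths run from 2.28 Å to 2.38 Å, the card's estimate is 2.33 Å, the calculated length 2.34 Å; for O6-H6 the card's middle eight tenths run from 1.09 Å to 1.19 Å, the card's estimate is 1.14 Å, the calculated length 1.16 Å.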